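What changes at the reacting atoms when methanol meets this imine, and how high is the barrier of that step? Read off the structures as drawn, the reaction is `[CH3:5][OH:7].C/[N:2]=[CH:6]/c1ccc(F)cc1>>[CH2:5]=[O:7].C[NH:2][CH2:6]c1ccc(F)cc1`. The step drawn here, read from left to right, is an uncatalysed transfer of two hydrogens from an alcohol to an imine.

The alcohol is methanol. Its carbon, C5, carries three hydrogens, one of them H5, and a single bond to O7; O7 carries H7 and nothing else. The imine has a double bond between N2 and C6. N2 carries a methyl group and no hydrogen. C6 carries one hydrogen and a phenyl ring, and that ring has a fluorine para to the carbon bonded to C6. Every species is drawn neutral, and no other molecule stands on either side of the arrow.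

O7 is bonded to C5 and N2 is bonded to C6, so each molecule offers a pair of neighbouring reacting atoms: C5 and O7 in the alcohol, C6 and N2 in the imine. The hydrogen on oxygen, H7, ends on nitrogen, and the hydrogen on carbon, H5, ends on carbon. Two bonds break: H5-C5 and O7-H7. Two bonds form: H5-C6 and H7-N2. In the same step, C5-O7 rises to a double bond and C6-N2 drops to a single bond. The methyl group on N2, the fluorinated ring on C6, the original hydrogen on C6 and the two other hydrogens on C5 stay in place. The products are formaldehyde and a secondary amine, whose C6 is now a methylene carbon between N2 and the ring.

In this class two molecules meet at the saddle point; level, geometries and harmonic frequencies: B3LYP-D3(BJ)/def2-SVP, gas phase; both barriers count from the separated molecules. Zero-point energy is what a molecule's vibrations keep at absolute zero; a barrier takes in its change from starting point to saddle point. A correction of -1.3 kcal/mol leads from 21.4 kcal/mol in electronic energy to 20.1 kcal/mol with zero-point energy. 76 reactions of the class are counted: their median correction is -1.3 kcal/mol, and four of five run from -2.0 kcal/mol to -0.7 kcal/mol. For a further reaction of the class: its electronic barrier less 1.3 kcal/mol, margin 0.7 kcal/mol: enough in at least four of five counted reactions. 21.4 kcal/mol less 1.3 kcal/mol leaves 20.1 kcal/mol; computed: 20.1 kcal/mol; the gap, 0.0 kcal/mol, lies inside the margin. With the geometries unchanged, a better level, ωB97M-V/def2-TZVP, gives this step an electronic barrier of 31.5 kcal/mol.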